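The forecaster saw the drawn structures, the bonds that change, the level and the medium, and it saw no number from the calculation. This is what lay before it: `[NH2+:3](CCC)[C@:2](C1=C(N2[C@H](SC1)[C@@H](C2=O)NC(Cc1cccs1)=O)C(=O)OC)(OC)[O-:10].c1cc[nH:1][c:8](=[O:7])c1>>O(C)C(=O)C1=C(CS[C@@H]2[C@H](NC(=O)Cc3cccs3)C(=O)N21)[C@:2]([NH:3]CCC)([OH:10])OC.c1cc[n:1][c:8]([OH:7])c1`. The step is a proton relay via 2-pyridone which converts a zwitterionic tetrahedral adduct into the neutral form.

What can anyone read from this drawing? In the substrate, C2 carries O10, N3, a methoxy group and a ring carbon. N3 bears H3 and a formal positive charge, while O10 bears a formal negative charge. In the pyridone, N1 bears H1, and the neighbouring C8 carries O7. In the products, the former H1 is bonded to O10 and the former H3 is bonded to O7. Two bonds form, O10-H1 and H3-O7, and two break, N3-H3 and N1-H1.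

The drawing gives no energy and no distance at the transition state. What has to be known, then? A sceptic asks how high the barrier stands and where H1 lies between N1 and O10.

The forecaster reasoned that the charge-separated reactant would be a high-energy species in the gas phase. The forecaster assumed weak contacts of H1 with O10 and of H3 with O7 in the reactant, so the protons would need only short movements. The forecaster inferred that the barrier should be small. The forecaster argued that the pyridone should give up H1 readily in the gas phase, because its anion would be delocalised. H1 should therefore sit closer to O10 than to N1 in the transition state, with N1-H1 stretched.

Before any energy can be weighed, its basis has to be known. The neural network potential OrbMol v2 produced both energies and geometries. The zero is the reactant-side minimum, in gas-phase electronic energy; in that minimum the molecules lie together as one complex.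

What is the barrier? The calculation shows a barrier that comes to 4.1 kcal/mol. The blind guess of 3.0 kcal/mol for the barrier ended up 1.1 kcal/mol too low. The start is one located arrangement of the partners, in one conformer, which need not be the lowest.

And what separates the two sides in energy? The answer is a reaction energy that comes to -3.2 kcal/mol from one end of the path to the other, where the products lie together as one complex.

Where does H3 lie? The reactant has N3-H3 at 1.04 Å at the start of the path, and the saddle point has N3-H3 measuring 1.08 Å at the transition state. On the other oxygen, the product has an H3-O7 distance of 1.00 Å at the path's product end, and the saddle point has H3-O7 of length 1.55 Å in the transition structure.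

Lengths alone leave open how much of each bond is present. The Wiberg bond orders come from GFN2-xTB. For H3, the saddle point carries a bond order of 0.73 for N3-H3 in the transition state beside a bond order of 0.16 for H3-O7. Around C2, the computed structure shows a bond order of 1.12 for C2-O10 and a bond order of 0.80 for C2-N3. In the pyridone ring, the same structure has a bond order of 1.39 for O7-C8.

The remaining proton is H1, and its two bonds are the ones the sceptic asked about. Their bond orders are a bond order of 0.37 for N1-H1 and a bond order of 0.49 for O10-H1.

What about the distances themselves? The reactant holds N1-H1 at 1.05 Å at the path's start. The saddle point holds N1-H1 at 1.34 Å at the saddle. The forecast of 1.35 Å for N1-H1 lay 0.01 Å too long.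

On the receiving oxygen, the product holds O10-H1 at 0.99 Å at the path's product end. The saddle point holds O10-H1 at 1.15 Å at the transition state. The forecast of 1.14 Å for O10-H1 was 0.01 Å too short. The potential approximates ωB97M-V in def2-TZVPD. A shift fitted to DFT on similar steps lowered the energy of the saddle point by three tenths of a kcal/mol. Zero-point energy is missing from the electronic energies, while a hydrogen moves in this step.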